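`CC(C)CC(C)(C)[c:1]1[n:4][s:9][c:7](=O)[o:3]1>>CC(C)CC(C)(C)[C:1]#[N+:4][S-:9].O=[C:7]=[O:3]`

`COC(OC)C(C)(C)[c:1]1[n:4][s:9][c:7](=O)[o:3]1>>COC(OC)C(C)(C)[C:1]#[N+:4][S-:9].O=[C:7]=[O:3]`

Each of the two reactions drawn here, read from left to right, is a loss of carbon dioxide from a 1,3,4-oxathiazol-2-one to a nitrile sulfide.

The one change between the two: the isobutyl member carries an isobutyl group at the spot where the dimethoxymethyl member carries a dimethoxymethyl group, a carbon bearing one hydrogen and two methoxy groups. In both, that group hangs on a quaternary carbon that also holds two methyl groups, and this quaternary carbon is bonded to ring carbon C1. So the changed group stands one carbon away from C1, on no reacting atom and next to none.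

Each reactant has a five-membered ring of two carbons, one nitrogen, one sulfur and one oxygen. Going round it: C1, N4, S9, C7, O3, back to C1. C7 also holds a carbonyl oxygen outside the ring. The bond changes are the same in both members. C1-O3 breaks and S9-C7 breaks, and no new bond forms. C7-O3 rises to a double bond, and C1-N4 is drawn as a triple bond in the product. The ring opens into two products: carbon dioxide, made of C7, O3 and the carbonyl oxygen, and the nitrile sulfide, which keeps the side chain on C1 and has a formal plus charge on N4 and a formal minus charge on S9.

Every barrier below is an electronic energy in the gas phase; the energies at both levels rest on the geometries optimised at B3LYP-D3(BJ)/def2-SVP; either member's barrier starts from the reactant at its lowest located minimum; which barrier is the lower is said only for gaps over 1.0 kcal/mol.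

At B3LYP/def2-SVP the barrier is 32.1 kcal/mol for the isobutyl member and 30.8 kcal/mol for the dimethoxymethyl member; the gap is 1.3 kcal/mol, and the lower barrier is the dimethoxymethyl member's.

At B3LYP-D3(BJ)/def2-SVP the calculation gives 31.9 kcal/mol for the isobutyl member and 30.0 kcal/mol for the dimethoxymethyl member, a gap of 1.9 kcal/mol with the dimethoxymethyl member as the lower.

Between B3LYP/def2-SVP and B3LYP-D3(BJ)/def2-SVP the two barriers move by -0.2 kcal/mol (the isobutyl member) and -0.8 kcal/mol (the dimethoxymethyl member); the gap between the two, counted as the dimethoxymethyl member's barrier less the isobutyl member's, changes from -1.3 kcal/mol to -1.9 kcal/mol, by 0.6 kcal/mol.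

Taking the counted pairs of the class together, 189 pairs of 157 reactions, a barrier's move has a median size of 0.2 kcal/mol, a gap's move one of 0.1 kcal/mol, and eight of ten gaps move by no more than 0.3 kcal/mol; counted over the 73 pairs whose gap is called at B3LYP/def2-SVP: the same order at B3LYP-D3(BJ)/def2-SVP in 62, the other order in none, too close to call in 11; the count takes in this pair too.

For a further pair of this class, the gap at B3LYP-D3(BJ)/def2-SVP is estimated as the gap at B3LYP/def2-SVP, plus or minus 0.3 kcal/mol in eight cases of ten; a barrier by itself moves by 0.2 kcal/mol in the median, at least twice as far as a gap (0.1 kcal/mol); these numbers leave aside how near either level comes to the truth.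

The gap of this pair moves by 0.6 kcal/mol, which lies beyond the 0.3 kcal/mol that covers eight cases of ten; the dimethoxymethyl member has the lower barrier at B3LYP/def2-SVP and at B3LYP-D3(BJ)/def2-SVP alike: the order holds.

How often such an estimate holds was counted on some computed cases of the class; for further cases it may hold less often.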